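The reaction as drawn is `Cn1cc(Cl)[n:5][c:3]1[N:4]=[N+:1]=[N-:2]>>Cn1cc(Cl)[n:5]2[c:3]1[n:4][n:1][n:2]2`. The step drawn here, read from left to right, is an azide-tetrazole ring closure. The starting material is an imidazole ring that carries three groups: a methyl group on the ring nitrogen other than N5, a chlorine on the ring carbon bonded to N5, and an azide on C3. C3 is the ring carbon between the two ring nitrogens, which places the azide chain right beside N5. N4 is the azide nitrogen bonded to C3, N1 is the middle nitrogen with the formal positive charge, and N2 is the end nitrogen with the formal negative charge. N5 carries no group of its own. The one new bond is N5-N2, between the ring nitrogen and the end of the azide chain. It closes a five-membered ring of four nitrogens and one carbon: C3, N4, N1, N2 and N5. This new ring shares the N5-C3 bond with the imidazole ring. As drawn, C3-N4 gains double-bond character, and N5-C3 and N4-N1 each drop to a single bond. A barrier is counted from the reactant at its lowest located minimum; the level is B3LYP-D3(BJ)/def2-SVP throughout, and the kind of energy is electronic; no structure was relaxed in a solvent model: each such model acts on the gas-phase geometries as they are. This step has a barrier of 27.7 kcal/mol in the gas phase and one of 27.4 kcal/mol in a conductor-like polarizable continuum model of acetonitrile, a shift of -0.3 kcal/mol with the change of medium. Among the steps counted for the class, 414 in all, the median of the shifts is -1.2 kcal/mol, and -1.8 kcal/mol to -0.5 kcal/mol is the span of eight in ten; this step belongs to those counted and lies above that span. Turning to a further step of this class, its barrier in the gas phase less 1.2 kcal/mol stands for the one in the conductor-like model of acetonitrile; the margin that goes with the estimate is 0.7 kcal/mol, the farthest that the span runs from its median; the margin speaks of the shift alone and leaves open whether the continuum model is right; more than half of the median shift is margin here (0.7 kcal/mol of 1.2 kcal/mol): the direction carries to a further step, the size much less so. On the present step 27.7 kcal/mol less 1.2 kcal/mol comes out at 26.5 kcal/mol; the calculation in the conductor-like model of acetonitrile gives 27.4 kcal/mol, a distance of 0.9 kcal/mol, outside the margin; without the 1.2 kcal/mol of the rule the gap is 0.3 kcal/mol, the smaller of the two: here the 1.2 kcal/mol takes the estimate further off.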